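`O=c1o[cH:5][c:2](C(F)(F)F)[cH:9][cH:1]1.CS[C:7]#[CH:8]>>CS[C:7]1=[CH:8][C@@H:5]2OC(=O)[C@H:1]1[CH:9]=[C:2]2C(F)(F)F`

`O=c1o[cH:5][c:2](C(F)(F)F)[cH:9][cH:1]1.O=[N+]([O-])c1ccc([C:7]#[CH:8])cc1>>O=C1O[C@H:5]2[C:2](C(F)(F)F)=[CH:9][C@@H:1]1[C:7](c1ccc([N+](=O)[O-])cc1)=[CH:8]2`

Taken from left to right as drawn, the one reaction is a Diels-Alder reaction of a 2-pyrone with an alkyne and so is the other.

One thing separates the two drawings: the group on C7, a methylthio group in the methylthio member and a 4-nitrophenyl group in the 4-nitrophenyl member. On the left-hand side of each reaction stand two molecules. One is the same pyrone in both members: a six-membered ring with C1, C9, C2 and C5 in a row, C5 joined to the ring oxygen, C1 joined to the carbonyl carbon, and a trifluoromethyl group on C2. The other is a terminal alkyne, with a hydrogen on C8 and the varied group on C7. On the right-hand side stands one bridged bicyclic molecule with C1 and C5 as its bridgeheads. It has two new bonds, C1-C7 and C5-C8. No pair of atoms bonded on the left is parted on the right. C1-C9 and C2-C5 drop to single bonds, and C9-C2 rises to a double bond. C7-C8, a triple bond on the left, is a double bond on the right. On both sides the varied group stands directly on C7, an atom whose bonds change; on the right, C7 is a doubly bonded carbon next to the bridgehead C1. In the methylthio member a sulfur atom joins C7, and that sulfur carries the methyl group. In the 4-nitrophenyl member a benzene ring carbon joins C7, and the nitro group stands at the opposite end of that ring.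

One definition serves both members: right-hand side less left-hand side, taken between the separate, relaxed molecules of the two sides; neither the kind of energy nor the level changes: each number is an electronic reaction energy at B3LYP-D3(BJ)/def2-SVP; the structures of reactants and products were optimised once, in the gas phase, and both media use them; a difference of 1.0 kcal/mol or less is too close to call; above that, the lower reaction energy is the more negative or less positive one.

The reaction energies in the gas phase are -42.2 kcal/mol (the methylthio member) and -38.1 kcal/mol (the 4-nitrophenyl member); the difference comes to 4.1 kcal/mol, and the lower value belongs to the methylthio member.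

In a conductor-like polarizable continuum model of acetonitrile, -41.0 kcal/mol is computed as the reaction energy of the methylthio member, -37.8 kcal/mol as that of the 4-nitrophenyl member; the two differ by 3.2 kcal/mol, with the methylthio member the lower.

The 4-nitrophenyl member's reaction energy less the methylthio member's equals the energy of an exchange on paper, in which the 4-nitrophenyl member's reaction runs forwards and the methylthio member's backwards.

From the gas phase to the conductor-like model of acetonitrile, +1.2 kcal/mol is the shift of the methylthio member's reaction energy and +0.3 kcal/mol that of the 4-nitrophenyl member's; the difference was +4.1 kcal/mol and becomes +3.2 kcal/mol: a change of 0.9 kcal/mol.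

For this class the count runs over 533 pairs, which draw on 315 reactions: a pair's difference changes by a median of 0.5 kcal/mol, against 2.0 kcal/mol for a reaction energy alone, both as sizes; in eight pairs out of ten the change is 0.9 kcal/mol or less; for the 414 pairs that can be ranked in the gas phase, the ranking in the conductor-like model of acetonitrile is the same in 383, reversed in none and too close to call in 31; that count includes this pair.

If a further pair from the class is to be judged, the difference in the gas phase serves as the estimate in the conductor-like model of acetonitrile, to within 0.9 kcal/mol eight times out of ten; of the 414 ranked pairs the ranking survives in 383; the 0.5 kcal/mol of a difference compares with 2.0 kcal/mol for a reaction energy on its own: at least double; whether the continuum model is right in itself, these counts do not say.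

Held against that rule, this pair's difference changes by 0.9 kcal/mol, within the rule's 0.9 kcal/mol; the methylthio member stays the lower member, in the gas phase and in the conductor-like model of acetonitrile.

How often such an estimate holds was counted on some computed cases of the class; for further cases it may hold less often.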